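`C[CH:1]=[N+:8]=[N-:7].C/[CH:2]=[CH:3]/CO`

Study notes, for later. Start with the drawing. C1 holds a methyl group and one hydrogen, N8 stands between C1 and the terminal N7. On the alkene, C2 holds a methyl group and C3 a hydroxymethyl group, and the two carbons are joined by the double bond.

As drawn: `C[CH:1]=[N+:8]=[N-:7].C/[CH:2]=[CH:3]/CO>>C[C@H:1]1[N:8]=[N:7][C@@H:3](CO)[C@@H:2]1C`.

As drawn, from left to right, this step is a 1,3-dipolar cycloaddition of a diazo compound to an alkene.

C1-C2 and N7-C3 must form. C1-N8 and C2-C3 each drop to a single bond. The product ring has five atoms: C1, N8, N7, C3 and C2.

How high should the climb be from the structures alone? The forecaster reasoned that a diazo compound is a nucleophilic dipole that reacts fastest with electron-poor alkenes. It reasoned that this alkene carries only alkyl and hydroxymethyl groups and gets no activation from them. Substituents on both alkene carbons and the methyl group on C1 should each add to the barrier. The barrier should therefore exceed that of an activated alkene.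

And the overall energy change? The forecaster expected an exothermic step. It reasoned that two new sigma bonds replace two weaker pi bonds. It also reasoned that the diazo group loses its unfavourable charge separation.

A convention for these notes: here the level is ωB97M-V/def2-TZVP//B3LYP-D3(BJ)/def2-SVP in the gas phase, energies are told in electronic energy and a barrier is measured from the separated molecules, save where something else is named. The calculation gives a barrier of 14.5 kcal/mol at ωB97M-V/def2-TZVP//B3LYP-D3(BJ)/def2-SVP in the gas phase, in electronic energy, above the separated molecules. On that climb, the blind forecast of 19.0 kcal/mol for the barrier in electronic energy above the separated molecules at ωB97M-V/def2-TZVP//B3LYP-D3(BJ)/def2-SVP in the gas phase turned out 4.5 kcal/mol too high.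

From where is the count taken? There are two starting points on offer, the separated molecules and the complex that the partners form.

Counted from the complex of the two partners the barrier in electronic energy at B3LYP-D3(BJ)/def2-SVP in the gas phase is 7.1 kcal/mol higher than counted from the separated molecules. Keep basis-set superposition in mind: with a double-zeta basis, partners that sit close use each other's basis functions, so the complex and the saddle point both come out a few kcal/mol too low relative to the separated molecules.

The same saddle point stands at a barrier of 19.8 kcal/mol at ωB97M-V/def2-TZVP//B3LYP-D3(BJ)/def2-SVP in the gas phase, in electronic energy, above the complex of the two partners.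

Next question: what happens to the climb from the separated molecules when the geometries stay and the method changes? With the saddle point and the minima on both sides kept as optimised at B3LYP-D3(BJ)/def2-SVP, the barrier in electronic energy above the separated molecules in the gas phase comes to 10.7 kcal/mol at B3LYP-D3(BJ)/def2-SVP, 12.3 kcal/mol at M06-2X/6-31G(d), 16.2 kcal/mol at M06-2X/def2-TZVP, 13.9 kcal/mol at ωB97X-D/6-311+G(d,p) and 14.5 kcal/mol at ωB97M-V/def2-TZVP.

Now each shift, one at a time. To begin with, set against B3LYP-D3(BJ)/def2-SVP, M06-2X/6-31G(d)//B3LYP-D3(BJ)/def2-SVP raises the barrier, counted from the separated molecules, by 1.6 kcal/mol; both barriers are in electronic energy in the gas phase. Next, set against B3LYP-D3(BJ)/def2-SVP, M06-2X/def2-TZVP//B3LYP-D3(BJ)/def2-SVP raises the barrier, counted from the separated molecules, by 5.5 kcal/mol; both barriers are in electronic energy in the gas phase. Last of the three, set against B3LYP-D3(BJ)/def2-SVP, ωB97X-D/6-311+G(d,p)//B3LYP-D3(BJ)/def2-SVP raises the barrier, counted from the separated molecules, by 3.2 kcal/mol; both barriers are in electronic energy in the gas phase.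

That leaves where the step leads, the pyrazoline-type ring of the product.

The two sides have a -43.8 kcal/mol reaction energy at ωB97M-V/def2-TZVP//B3LYP-D3(BJ)/def2-SVP in the gas phase, in electronic energy, between the separate, relaxed molecules of the two sides.

The blind forecast of -40.0 kcal/mol for the reaction energy in electronic energy between the separate, relaxed molecules of the two sides at ωB97M-V/def2-TZVP//B3LYP-D3(BJ)/def2-SVP in the gas phase turned out 3.8 kcal/mol too high.

The path itself has a -38.4 kcal/mol reaction energy at ωB97M-V/def2-TZVP//B3LYP-D3(BJ)/def2-SVP in the gas phase, in electronic energy, between the minima at the two ends of the path.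

The geometry's own method gives a -30.4 kcal/mol reaction energy at B3LYP-D3(BJ)/def2-SVP in the gas phase, in electronic energy, between the minima at the two ends of the path.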